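`O=[C:9]1[CH:3]=[CH:7][C@@:4]1(F)c1ccco1`

What has to be made and broken among C9, C3, C7 and C4 in `O=[C:9]1[CH:3]=[CH:7][C@@:4]1(F)c1ccco1>>O=[C:9]=[CH:3]/[CH:7]=[C:4](/F)c1ccco1`? As drawn, from left to right, this step is an electrocyclic ring opening of a cyclobutenone to a vinylketene. C9-C4 breaks, and no bond forms between atoms that were unconnected. C9-C3 rises to a double bond, C7-C4 rises to a double bond, and C3-C7 drops to a single bond. The reactant is a four-membered ring of C9, C3, C7 and C4. In it C9 is a carbonyl carbon, C3 and C7 each carry one hydrogen and share the ring's double bond, and C4 is a stereocentre bearing a fluorine atom and a furan ring, attached through the furan carbon next to the furan oxygen. The product is an open chain running from the oxygen through C9, C3 and C7 to C4. Its C9 is the central carbon of the ketene unit, with double bonds to the oxygen and to C3. C4 is now bonded to three atoms, and the stereochemistry lies in the C7-C4 double bond, drawn with the fluorine trans to C3 and the furan ring cis to C3. One set of geometries, optimised at B3LYP-D3(BJ)/def2-SVP, serves both levels; by reaction energy is meant the difference between the minima at the two ends of the path; electronic energies in the gas phase are used throughout. The reaction energy of this step is -12.9 kcal/mol at B3LYP-D3(BJ)/def2-SVP, -5.6 kcal/mol at ωB97M-V/def2-TZVP; that is a shift of +7.3 kcal/mol. In this class, with 127 steps counted, the median shift is +3.3 kcal/mol, with eight of ten between +1.9 kcal/mol and +5.0 kcal/mol; this step, one of those counted, lies over that span. For a further step in this class, add 3.3 kcal/mol to its reaction energy at B3LYP-D3(BJ)/def2-SVP to estimate the one at ωB97M-V/def2-TZVP, give or take 1.7 kcal/mol, as far as that span reaches from the median; the margin is on the shift between the two levels alone, not on how accurate either level is. For this step the rule yields -12.9 kcal/mol plus 3.3 kcal/mol, that is -9.6 kcal/mol; the value computed at ωB97M-V/def2-TZVP is -5.6 kcal/mol, 4.0 kcal/mol away, outside the margin.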